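The nitrone `C=CC[N+:5](=[CH2:9])[O-:2]` bears an allyl group on N5, which also holds O2 and the methylene carbon C9; as drawn, N5 is formally positive, O2 is formally negative, and N5 and C9 share a double bond. The alkene `C[C:6](C(F)(F)F)=[CH2:1]` has a double bond between its methylene end, C1, and C6, and C6 carries a methyl group and a trifluoromethyl group. C6 has no hydrogen, whereas C1 and C9 each have two. The step as drawn is `C=CC[N+:5](=[CH2:9])[O-:2].C[C:6](C(F)(F)F)=[CH2:1]>>C=CC[N:5]1[CH2:9][C@@:6](C)(C(F)(F)F)[CH2:1][O:2]1`.

The product `C=CC[N:5]1[CH2:9][C@@:6](C)(C(F)(F)F)[CH2:1][O:2]1` can be read atom by atom. C9 is now bonded to C6 and O2 is now bonded to C1, so the methylene end of the alkene takes the oxygen of the nitrone, and the carbon of the nitrone joins the alkene carbon that bears the two substituents. A walk from N5 through C9, C6, C1 and O2 leads back to N5, so the product holds a ring of five atoms, an isoxazolidine in which nitrogen and oxygen are neighbours. The nitrone supplies three of these ring atoms and the alkene supplies two. O2 and N5 stay joined by a single bond as drawn, and both formal charges are absent from the product. C6 ends with four different neighbours: the methyl group, the trifluoromethyl group, C9 and C1; the product is drawn with one defined configuration at this centre. The double bond of the allyl group stands outside the reacting atoms and appears unchanged on both sides of the arrow. Both new bonds form in the same step. At the transition state the reacting atoms form a ring of five atoms, and the shape is exo. Endo and exo go by the alkene's methyl group here, and not by its trifluoromethyl group.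

Each number in a solvent rests on single points at the gas-phase geometries, in electronic energy at B3LYP-D3(BJ)/def2-SVP, and is set against the gas phase; the barrier is counted from the complex of the two partners; up to 0.5 kcal/mol counts as about the same. The calculation gives this step a barrier of 12.7 kcal/mol in the gas phase. For acetonitrile, the conductor-like model raises the barrier by 1.4 kcal/mol; SMD raises it by 0.8 kcal/mol. For toluene, the conductor-like model raises the barrier by 0.7 kcal/mol; SMD raises it by 0.5 kcal/mol: the second counts as about the same as in the gas phase. Acetonitrile leaves the barrier 0.7 kcal/mol above where toluene leaves it, both in the conductor-like model. Charges are IAO charges. The labelled atoms are O2, N5 and C9 of the nitrone and C1 and C6 of the alkene: C9-C6 forms, O2-C1 forms, C9-N5 drops to a single bond and C6-C1 drops to a single bond. At the transition state the labelled atoms bear 0.30 e less charge, signs aside, than at the reactant end of the path. Of every 100 steps computed alike whose labelled atoms bear over 0.10 e less charge, signs aside, at the transition state, acetonitrile in the conductor-like model lowers the barrier in 31, leaves it about the same in 36 and raises it in 33: this step is one of the 33 with the higher barrier; in SMD acetonitrile raises this step's barrier.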